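`[CuH:1]<-1(<-[CH2:3]=[CH:2]1CNC(=O)[C@H](C(C)C)N(C(c1cnccc1)=O)C1CC1)<-[C:5]1N(C)C(=C(N1C)C)C`

Three groups sit next to copper Cu1 in this step: the hydrogen H1, the ring carbon C5, which stands between two ring nitrogens, and the alkene carbons C2 and C3, held side-on as one ligand. The step is drawn here.

`[CuH:1]<-1(<-[CH2:3]=[CH:2]1CNC(=O)[C@H](C(C)C)N(C(c1cnccc1)=O)C1CC1)<-[C:5]1N(C)C(=C(N1C)C)C>>[Cu:1](<-[C:5]1N(C(C)=C(N1C)C)C)[C@@H:2](CNC(=O)[C@H](C(C)C)N(C1CC1)C(=O)c1cccnc1)[CH3:3]`

In the starting complex Cu1 bears a tetramethyl imidazolylidene carbene. The step is the shift of a hydride from copper to the end carbon of a bound alkene. By the drawing, C3-H1 forms while Cu1-H1 and Cu1-C3 break.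

At the start, C3 is the terminal carbon of the alkene and carries two hydrogens, while C2 carries one hydrogen and a long side chain. That chain ends in a tertiary amide carrying a three-membered carbon ring and a six-membered aromatic ring with one nitrogen. In the end form, C3 is a methyl group, C2 is singly bonded to Cu1 and still bears the chain, and C5 remains on the metal.

Three questions stay open in the drawing. Which way round does the alkene add, and did the calculation choose that direction? The direction of addition was fixed by the drawing and not found by the calculation, and the direction with Cu1 on C3 is not told here. Is the alkene the first group to meet the hydride? Whether the hydride would take another group of the molecule first was not examined. Which spin state do the points carry? The complex was taken as a singlet throughout.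

A neural network potential named OrbMol v2 produced both geometries and energies; OrbMol v2 was fitted to ωB97M-V/def2-TZVPD, and a small network taught at that level on similar steps corrected both geometries and energies.

The shape comes next, starting with the atom on the move. Cu1-H1 is 1.56 Å in the first minimum and 1.60 Å at the transition state. At the transition state C3-H1 is 1.57 Å, in the second minimum 1.10 Å. The hold of the metal on the end carbon follows. Cu1-C3 moves from 2.01 Å in the first minimum to 2.02 Å at the saddle and to 2.94 Å in the second minimum. Next comes the carbon pair that began as the alkene. In the first minimum C2-C3 is 1.39 Å, at the transition state 1.45 Å, in the second minimum 1.54 Å. The new metal-carbon bond and the carbene bond finish the picture. Cu1-C2 is 1.97 Å in the second minimum, and Cu1-C5 is 1.92 Å at the saddle and 1.93 Å in the second minimum.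

Now for the energies.

Gas-phase electronic energy is meant, counted from the starting form.

The step takes a climb of 13.7 kcal/mol to the saddle point.

One starting conformer stands behind the barrier.

The step ends 20.8 kcal/mol below its start, leaving an activation barrier of 34.5 kcal/mol for the way back. The electronic energies contain no zero-point energy, while a hydrogen moves in this step.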